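Notes to self, one step only: `c1c(C#N)ccc(c1)-c1ccc(cc1)OCCC[N:1]1CCCNCC1.[CH3:3][Br:4]>>N#Cc1ccc(-c2ccc(OCCC[N@@+:1]3([CH3:3])CCCNCC3)cc2)cc1.[Br-:4]`. N1 carries three carbon groups: two ring methylene carbons and a three-carbon chain. That chain runs to an ether oxygen on a benzene ring, and a second benzene ring joined to the first bears the cyano group. The ring around the amine has seven members and two nitrogens, and the second nitrogen carries a hydrogen. C3 is the methyl carbon: three hydrogens and Br4 sit on it, and nothing else.

What happens here is a halide displacement at carbon by a tertiary amine. Two bonds change: N1-C3 forms and C3-Br4 breaks. In the product N1 holds four carbon groups and a formal positive charge, and the bromine is a bromide ion. The second ring nitrogen and the cyano group look the same on both sides.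

So what do I want to know? How long are the two bonds at the saddle point, and how much bond does each carry there? What angle do N1, C3 and Br4 make? Which partner gives up charge, and which takes it? How large is the barrier?

Convention for what comes next: GFN2-xTB yielded both the charges and the Wiberg bond orders.

The transition state has lengths of 2.04 Å for N1-C3 and 2.42 Å for C3-Br4 at the transition state. For scale, look at the two sides: the bromomethane has C3-Br4 measuring 1.94 Å at the reactant end, and the product has N1-C3 of length 1.50 Å at the path's product end. Now the bond orders: the calculation shows a bond order of 0.32 for N1-C3 at the saddle and a bond order of 0.61 for C3-Br4. The same computed structure has an angle N1-C3-Br4 of 178° at the transition state.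

Which way does charge run between the partners? The substrate has given up charge at the saddle point, and the bromomethane has taken up charge at the saddle point.

Now the energy. A neural network potential named OrbMol v2 provided both geometries and energies. For these notes, barriers count from the separate molecules, as gas-phase free energy (Grimme's treatment of low modes, 298 K, 1 atm), if nothing else is said. How high is the step? The calculation yields a 32.1 kcal/mol barrier. The path was traced from one initial conformer. The potential stands in for ωB97M-V with def2-TZVPD.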